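The forecaster reasoned that the two molecules of `N#C/[CH:6]=[CH:4]/[CH:3]=[CH2:2].CCOC(=O)[C:5]#[CH:8]>>CCOC(=O)[C:5]1=[CH:8][CH2:2][CH:3]=[CH:4][C@H:6]1C#N` would both be poor in electrons and would be mismatched in polarity. As drawn, from left to right, this step is a Diels-Alder reaction with an alkyne as the dienophile. Turning an acyl group about its bond to the alkyne carbon can give more than one saddle point, and only one of them is given here, so its barrier is not shown to be the lowest; in a check of twelve reactions of ester and ketone alkynes (b3lyp-d3bj with def2-svp, three starts each, one group turned) two or three were found, the next about as high as the lowest on ten. Partner A is `[CH2:2]=[CH:3]/[CH:4]=[CH:6]/C#N`, which bears C2, C3, C4 and C6, and partner B is `[CH:8]#[C:5]C(=O)OCC`, which bears C5 and C8. Read off the drawing, the chain of partner A runs from the methylene end C2 through C3 and C4 to C6, which carries the cyano group. Partner B has a triple bond between C5 and C8; C5 carries the ethyl ester group and C8 a hydrogen. Two bonds form, C2-C8 and C6-C5, and they close a ring of six atoms. In the drawn product C3-C4 rises to a double bond, C2-C3 and C4-C6 drop to single bonds, and C6 becomes a stereocentre bearing the cyano group. C5 and C8 remain joined by a double bond in the new ring.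

The forecaster argued that the cyano group would make partner A a mediocre match for an alkyne that carries an ester. It reasoned that alkynes would in general be somewhat less reactive than alkenes in this role, with a stiffer pi bond and a less favourable approach. The cost in entropy of bringing two molecules together should add to the free energy of activation on top of that. The forecaster concluded that all of this would push the barrier up. For the geometry, the forecaster reasoned that the bond at the substituted alkyne carbon C5 should form more slowly. C6-C5 would then be the longer of the two forming bonds and C2-C8 the shorter. The forecaster judged that a mismatched pair should reach its transition state near the middle of the reaction coordinate. Both forming bonds were expected to be partly made there, and the transition state was expected to be central.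

The frontier orbitals of the separate molecules come next. Partner A offers the HOMO of partner A at -7.1 eV at B3LYP-D3(BJ)/def2-SVP and the LUMO of partner A at -2.4 eV at B3LYP-D3(BJ)/def2-SVP. Partner B offers the HOMO of partner B at -7.8 eV at B3LYP-D3(BJ)/def2-SVP and the LUMO of partner B at -1.4 eV at B3LYP-D3(BJ)/def2-SVP. The gap from the HOMO of partner A to the LUMO of partner B at B3LYP-D3(BJ)/def2-SVP, 5.8 eV, is larger than the gap from the HOMO of partner B to the LUMO of partner A at B3LYP-D3(BJ)/def2-SVP, 5.4 eV. Energies are given in free energy (harmonic, 1 atm) at ωB97M-V/def2-TZVP//B3LYP-D3(BJ)/def2-SVP in the gas phase and a barrier is counted from the separated molecules, unless something else is named. The saddle point linking the two sides has a single imaginary frequency of 444i cm-1. Of the stretching of the two forming bonds in the imaginary mode, C2-C8 makes up 78%, and of the stretching of the two forming bonds in the imaginary mode, C6-C5 makes up 22%. The passage over this saddle point meets a barrier that comes to 32.4 kcal/mol in free energy (harmonic, 1 atm) above the separated molecules at ωB97M-V/def2-TZVP//B3LYP-D3(BJ)/def2-SVP in the gas phase. The blind forecast of 30.0 kcal/mol for the barrier in free energy (harmonic, 1 atm) above the separated molecules at ωB97M-V/def2-TZVP//B3LYP-D3(BJ)/def2-SVP in the gas phase turned out 2.4 kcal/mol too low. Over the whole step the calculation arrives at a reaction energy that comes to -48.2 kcal/mol in free energy (harmonic, 1 atm) between the separate, relaxed molecules of the two sides at ωB97M-V/def2-TZVP//B3LYP-D3(BJ)/def2-SVP in the gas phase.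

The geometry of the saddle point is the next question. The optimised structure has C2-C8 measuring 2.07 Å at the transition state. The forecast of 2.22 Å for C2-C8 turned out 0.15 Å too long, which counts as a hit. The other forming bond appears as C6-C5 measuring 2.55 Å. The forecast of 2.38 Å for C6-C5 turned out 0.17 Å too short. For scale, the product end of the path has C2-C8 measuring 1.49 Å at the product end of the path and C6-C5 measuring 1.52 Å.

By bond order is meant the Wiberg bond order in the IAO basis, by charge the IAO charge, at B3LYP-D3(BJ)/def2-SVP. The saddle point carries C2-C8 with a bond order of 0.41 at the transition state and C6-C5 with a bond order of 0.19. Along the four-carbon chain of partner A stand C3-C4 with a bond order of 1.35, C2-C3 with a bond order of 1.48 and C4-C6 with a bond order of 1.52. Between the alkyne carbons lies C8-C5 with a bond order of 2.46. Charge passes between the partners as well: partner A has given up 0.06 e of charge at the transition state, and partner B has taken up 0.06 e of charge at the transition state. Along the path the bonds change in one stage. The progress of the two forming bonds is the remaining question. C2-C8 has made 39% of its change in bond order at the transition state, and C6-C5 has made 19% of its change in bond order. The two forming bonds have made 29% of their change in bond order on average. The blind forecast that the transition state would be central does not hold: this is an early transition state.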